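`COC(=O)[CH:2]=[N+:9]=[N-:8].CC(=O)[C:3]#[CH:6]`

Five atoms carry all the change in this step: C2, N9 and N8 of the diazo ester `COC(=O)C=[N+]=[N-]`, and C3 and C6 of the alkynyl ketone `C#CC(C)=O`. At the saddle point these reacting atoms form a ring of five. Written with labels, the step is `COC(=O)[CH:2]=[N+:9]=[N-:8].CC(=O)[C:3]#[CH:6]>>COC(=O)[C@@H:2]1[N:9]=[N:8][C:3](C(C)=O)=[CH:6]1`.

Read off the drawings, two new bonds are made. C2-C6 forms between the diazo carbon, which bears the ester group, and the unsubstituted end of the alkyne. N8-C3 forms between the terminal nitrogen and the alkyne carbon that bears the acetyl group. Inside the partners, C2-N9 drops to a single bond, and the triple bond C6-C3 ends as the double bond of the product `COC(=O)[C@H]1C=C(C(C)=O)N=N1`.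

How high is the climb to that saddle point, and how much energy is set free once both bonds are closed? How far does each answer depend on the level that is asked? A convention comes before any number: unless something else is named, an energy here is an electronic energy at B3LYP-D3(BJ)/def2-SVP in the gas phase, and a barrier is counted from the separated molecules.

For the geometry's own level the computed result is a 10.5 kcal/mol barrier in electronic energy above the separated molecules at B3LYP-D3(BJ)/def2-SVP in the gas phase. On the product side stands a -49.0 kcal/mol reaction energy in electronic energy between the separate, relaxed molecules of the two sides at B3LYP-D3(BJ)/def2-SVP in the gas phase.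

Now the same structures, taken through the other levels as single points. With the dispersion term left out, the calculation finds a 16.6 kcal/mol barrier in electronic energy above the separated molecules at B3LYP/def2-SVP//B3LYP-D3(BJ)/def2-SVP in the gas phase. Said the other way round, at B3LYP-D3(BJ)/def2-SVP, in electronic energy, the D3(BJ) dispersion term lowers the barrier, counted from the separated molecules, by 6.1 kcal/mol. The reaction energy there is a -43.0 kcal/mol reaction energy in electronic energy between the separate, relaxed molecules of the two sides at B3LYP/def2-SVP//B3LYP-D3(BJ)/def2-SVP in the gas phase.

Next, the dispersion term is kept and the basis set exchanged, which yields an 8.9 kcal/mol barrier in electronic energy above the separated molecules at B3LYP-D3(BJ)/6-31G(d)//B3LYP-D3(BJ)/def2-SVP in the gas phase. As for the difference, set against B3LYP-D3(BJ)/def2-SVP, B3LYP-D3(BJ)/6-31G(d)//B3LYP-D3(BJ)/def2-SVP lowers the barrier, counted from the separated molecules, by 1.6 kcal/mol, both in electronic energy in the gas phase.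

Two further levels remain. One of them returns a 14.4 kcal/mol barrier in electronic energy above the separated molecules at ωB97X-D/6-311+G(d,p)//B3LYP-D3(BJ)/def2-SVP in the gas phase, and set against B3LYP-D3(BJ)/def2-SVP, ωB97X-D/6-311+G(d,p)//B3LYP-D3(BJ)/def2-SVP raises the barrier, counted from the separated molecules, by 3.9 kcal/mol, both in electronic energy in the gas phase. The other comes out with a 14.3 kcal/mol barrier in electronic energy above the separated molecules at ωB97M-V/def2-TZVP//B3LYP-D3(BJ)/def2-SVP in the gas phase. Here, set against B3LYP-D3(BJ)/def2-SVP, ωB97M-V/def2-TZVP//B3LYP-D3(BJ)/def2-SVP raises the barrier, counted from the separated molecules, by 3.8 kcal/mol, both in electronic energy in the gas phase.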